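The reacting atoms of `C=C1C(N)=[CH:5][O:1][NH:3]1>>C=C1C(N)=[CH:5][N@H+:3]1[O-:1]` are three neighbours in a ring: O1 stands between C5 and N3, and C5 and N3 each bear one hydrogen. The class of this step gathers steps that start from one molecule, drawn from two public data sets and recomputed alike, in each of which, as here, a carbon-nitrogen bond forms and a carbon-oxygen bond breaks. Membership goes by the changing bonds and by which of them share an atom, not by what else the molecule bears; the largest member has 10 non-hydrogen atoms. The reactant is a neutral five-membered ring of three carbons, one oxygen and one nitrogen. C5 is joined by a double bond to the ring carbon that bears the amino group. N3 is joined to the other remaining ring carbon, which bears an exocyclic methylene group through a double bond. These two carbons are bonded to each other, and the two carbon-carbon double bonds are conjugated. In this step, C5 shifts from O1 to N3: the N3-C5 bond forms and the C5-O1 bond breaks. The two changing bonds share C5. The product has a new four-membered ring of three carbons and N3. O1 stands outside this ring, is bonded to N3 alone and carries a formal negative charge. N3 bears O1, one hydrogen and two ring carbons, carries a formal positive charge and is drawn as a stereocentre. Counted from the minimum at the reactant end of the path: electronic energies, gas phase, geometries from B3LYP-D3(BJ)/def2-SVP throughout. At B3LYP-D3(BJ)/def2-SVP this step's barrier is 90.2 kcal/mol, at ωB97M-V/def2-TZVP 87.9 kcal/mol: a move by -2.3 kcal/mol. That move has a median of -0.6 kcal/mol in its class (120 steps computed alike) and runs from -2.1 kcal/mol to +3.6 kcal/mol in eight of ten: this step lies under the lower end of that span. A median move of -0.6 kcal/mol is less than the scatter around it: the allowance counts for more than the median; for a next step computed alike expect the barrier at ωB97M-V/def2-TZVP within 4.2 kcal/mol of its barrier at B3LYP-D3(BJ)/def2-SVP plus the class's median: in the class itself that held for eight of ten or more of the steps. This step's own barriers, 90.2 kcal/mol at B3LYP-D3(BJ)/def2-SVP and 87.9 kcal/mol at ωB97M-V/def2-TZVP, differ by 2.3 kcal/mol; with the median added the sum reads 89.6 kcal/mol and misses by 1.7 kcal/mol: within the allowance; that allowance is the span's longer side from the median: a step can lie beyond the end nearer the median and within the allowance. This step belongs to the 120 steps counted.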